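What actually happens to the bonds when these two molecules react, from the starting pair to the ring?

Let us begin at the reactant end of the path, with the two molecules as drawn: `O=[C:5]=[C:1](Cl)Cl.CC[C:6]#[C:8]F>>CC[C:6]1=[C:8](F)[C:5](=O)[C:1]1(Cl)Cl`. The step drawn here, read from left to right, is a [2+2] cycloaddition of a ketene with an alkyne to a cyclobutenone.

Take the ketene `O=[C:5]=[C:1](Cl)Cl` atom by atom. C1 carries the two chlorine atoms. C5 carries the oxygen atom. A double bond joins C1 to C5, and a second double bond joins C5 to the oxygen. The alkyne `CC[C:6]#[C:8]F` has a triple bond between C6 and C8. C6 carries the ethyl group, and C8 carries the fluorine atom.

Now read the other side of the arrow, `CC[C:6]1=[C:8](F)[C:5](=O)[C:1]1(Cl)Cl`. It holds a four-membered ring. In that ring C1 is joined to C6, and C5 is joined to C8. These are the two bonds that form, C1-C6 and C5-C8. C1-C5 drops to a single bond. C8-C6 is drawn triple on the left and double on the right. Each atom keeps what it carried: C1 its two chlorines, C5 its oxygen, C8 its fluorine and C6 its ethyl group.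

What the drawing leaves open is where the transition state lies and how the two new bonds divide the path between them. For that we turn to the calculation, and first a word on its numbers. Here the level is B3LYP-D3(BJ)/def2-SVP in the gas phase, energies are told in electronic energy and a barrier is measured from the complex of the two partners, save where something else is named. Bond orders are Wiberg bond orders in the IAO basis.

Where does the transition state lie? The transition state comes at 11% of the stretch of the path in which the bonds change. Judged by how far the bond changes have come at the transition state, 21% on average (under 40% early, over 60% late), the transition state is early; the per cent of the stretch says where it lies on the way, which is another measure.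

How high is it? The calculation gives a barrier that comes to 12.9 kcal/mol above the complex of the two partners, in electronic energy at B3LYP-D3(BJ)/def2-SVP in the gas phase. Beside it stands a barrier that comes to 16.3 kcal/mol above the complex of the two partners, in electronic energy at ωB97M-V/def2-TZVP//B3LYP-D3(BJ)/def2-SVP in the gas phase.

Now look at the atoms C5 and C8, and at C1 and C6: at 25% of the stretch of the path in which the bonds change, the electronic energy at B3LYP-D3(BJ)/def2-SVP in the gas phase is 7.9 kcal/mol above the complex of the two partners, with C1-C6 at 2.89 Å (bond order 0.22), C5-C8 at 1.55 Å (0.79).

Do the two new bonds change together or one after the other? Along the path C1-C6 lags behind C5-C8. C5-C8 reaches half of its change at 14% of the stretch of the path in which the bonds change, and C1-C6 reaches half of its change at 74% of that stretch. The path runs in two stages through a single transition state, with no minimum between them.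

Then C1 and C6 are the atoms to look at once more: at 99% of the stretch of the path in which the bonds change, the electronic energy at B3LYP-D3(BJ)/def2-SVP in the gas phase is 28.1 kcal/mol below the complex of the two partners, with C1-C6 at 1.68 Å (bond order 0.90), C5-C8 at 1.46 Å (0.99).

From the point at 99% of that stretch the energy has 40.3 kcal/mol yet to fall to the minimum at the product end of the path. The calculation finds a -68.4 kcal/mol reaction energy between the minima at the two ends of the path, in electronic energy at B3LYP-D3(BJ)/def2-SVP in the gas phase.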